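In `CCC[C:2](CCC)=[CH:4][CH2:1][N:9]=[N+:6]=[N-:3]>>CCC[C:2](CCC)([CH:4]=[CH2:1])[N:3]=[N+:6]=[N-:9]`, the bond to be made is N3-C2 and the bond to be broken is N9-C1. The step drawn here, read from left to right, is a [3,3]-sigmatropic shift of an allylic azide (Winstein rearrangement).

The reactant `CCC[C:2](=[CH:4][CH2:1][N:9]=[N+:6]=[N-:3])CCC` is an open chain with no ring in it. Its azide group is attached through N9 to C1, a methylene carbon. The three nitrogens run N9, N6, N3, with a formal plus charge on the central N6 and a formal minus charge on the end atom N3. C1 is bonded to C4, a carbon with one hydrogen, and C4 is joined by a double bond to C2. C2 carries two propyl groups and no hydrogen. The azide comes off one end of the three-carbon unit C1, C4, C2 and is taken up at the other end through its opposite nitrogen. C1-C4 rises to a double bond and C4-C2 drops to a single bond. In the product `[CH2:1]=[CH:4][C:2](CCC)(CCC)[N:3]=[N+:6]=[N-:9]`, C2 bears N3 and a new vinyl group, with C1 as its methylene end, and N9 is now the end atom with the formal minus charge.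

Barriers from the reactant at its lowest located minimum, in electronic energy, in the gas phase, on geometries optimised at B3LYP-D3(BJ)/def2-SVP. This step's barrier is 26.5 kcal/mol at B3LYP/def2-SVP and 22.9 kcal/mol at B3LYP-D3(BJ)/def2-SVP: it moves by -3.6 kcal/mol. In its class 141 steps are computed alike, median move -2.5 kcal/mol; eight of ten moves range from -3.1 kcal/mol to -1.7 kcal/mol: this step lies under the lower end of that span. Take what B3LYP/def2-SVP gives for the barrier of a next step computed alike, add the class's median, and the result estimates the B3LYP-D3(BJ)/def2-SVP barrier within an allowance of 0.8 kcal/mol: for eight of ten or more of the counted steps the allowance was enough. If nothing is added, this step's barrier at B3LYP/def2-SVP is 3.6 kcal/mol off the one at B3LYP-D3(BJ)/def2-SVP; the sum with the median is 24.0 kcal/mol, 1.1 kcal/mol the distance left: outside the allowance. This step is one of the 141 steps counted.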